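The two partners are drawn as `C=CC[N:1]=[N+:6]=[N-:4]` and `[CH:3]#[C:9]C(F)F`. In the azide, N1 carries the allyl group through a methylene carbon, N6 is the middle nitrogen with the positive formal charge, and N4 is the terminal nitrogen, bonded to N6 alone and bearing the negative formal charge. In the alkyne, C9 and C3 share the triple bond; C9 bears the difluoromethyl group and C3 bears a hydrogen atom. Each partner has one substituted end and one bare end, and the two ends of the azide can meet the two ends of the alkyne in two ways.

The substituted carbon at substituted nitrogen path is drawn as `C=CC[N:1]=[N+:6]=[N-:4].FC(F)[C:9]#[CH:3]>>C=CC[n:1]1[n:6][n:4][cH:3][c:9]1C(F)F`. Here N1-C9 forms and N4-C3 forms. The product `C=CC[n:1]1[n:6][n:4][cH:3][c:9]1C(F)F` has a ring of five atoms in the sequence N1, N6, N4, C3, C9, and the allyl group and the difluoromethyl group stand on the neighbouring ring atoms N1 and C9. The substituted carbon at terminal nitrogen path is drawn as `C=CC[N:1]=[N+:6]=[N-:4].FC(F)[C:9]#[CH:3]>>C=CC[n:1]1[n:6][n:4][c:9](C(F)F)[cH:3]1`. There N1-C3 forms and N4-C9 forms. Its product `C=CC[n:1]1[cH:3][c:9](C(F)F)[n:4][n:6]1` also has five ring atoms, now in the sequence N1, N6, N4, C9, C3, and C3 with its hydrogen atom lies between N1 and the carbon that bears the difluoromethyl group. Both paths start from one pair of molecules and make two new bonds; they differ in which nitrogen goes to which carbon.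

The forecaster reasoned that the substituted carbon at substituted nitrogen path would push the allyl and difluoromethyl groups toward each other in the forming ring. It thought that the rival path would spread this load, with each new bond joining one substituted atom and one bare atom. The forecaster judged, probably mistakenly, that the withdrawing difluoromethyl group would make C9 the best acceptor of electron density arriving from N4; such a group usually makes the far carbon, C3, the better acceptor. The supposed effect at C9 was expected to be weak, but on that premise it should favour the same orientation. The forecaster expected that the substituted carbon at terminal nitrogen path would have the lower barrier.

Energies are given in electronic energy at ωB97M-V/def2-TZVP//B3LYP-D3(BJ)/def2-SVP in the gas phase and a barrier is counted from the separated molecules, unless something else is named. The blind forecast that the substituted carbon at terminal nitrogen path would have the lower barrier does not hold: the barrier in electronic energy above the separated molecules at ωB97M-V/def2-TZVP//B3LYP-D3(BJ)/def2-SVP in the gas phase on the substituted carbon at substituted nitrogen path, 16.2 kcal/mol, and that on the substituted carbon at terminal nitrogen path, 16.7 kcal/mol, are about the same. Read as a single gap, the barrier in electronic energy above the separated molecules at ωB97M-V/def2-TZVP//B3LYP-D3(BJ)/def2-SVP in the gas phase of the substituted carbon at terminal nitrogen path and that of the substituted carbon at substituted nitrogen path lie 0.5 kcal/mol apart, which counts as about the same. The substituted carbon at substituted nitrogen path and the substituted carbon at terminal nitrogen path lie too close to name a winner.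

How far have the bonds come at the two saddle points? Bond orders are Wiberg bond orders in the IAO basis and charges are IAO charges, at B3LYP-D3(BJ)/def2-SVP. In the calculation, the transition state is early in both paths. Turning to the forming bonds, N4-C3 and N1-C9 are about equally far along at the transition state of the substituted carbon at substituted nitrogen path. The rival saddle point gives a parallel result: N1-C3 and N4-C9 are about equally far along at the transition state of the substituted carbon at terminal nitrogen path. Across the reacting atoms, the two paths are about the same in the mean share of their change in bond order that the two forming bonds have made, the charge on N1, the charge on N4 and the synchronicity, all at the transition state.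

Charges on the alkyne carbons give a further view of the two saddle points, where C9 and C3 have swapped partners. The calculation places C9 with a charge of -0.06 e at the transition state of the substituted carbon at substituted nitrogen path beside C3 with a charge of -0.19 e. The rival saddle point carries C9 with a charge of -0.10 e at the transition state of the substituted carbon at terminal nitrogen path beside C3 with a charge of -0.15 e.

The two products then come into view, each reached from one pair of molecules. For these two ring closures, the reaction energy in electronic energy between the separate, relaxed molecules of the two sides at ωB97M-V/def2-TZVP//B3LYP-D3(BJ)/def2-SVP in the gas phase on the substituted carbon at substituted nitrogen path, -78.2 kcal/mol, is higher than that on the substituted carbon at terminal nitrogen path, -80.1 kcal/mol. A second pair of barriers remains to be set beside the first, and here the barrier in electronic energy above the separated molecules at B3LYP-D3(BJ)/def2-SVP in the gas phase on the substituted carbon at terminal nitrogen path, 11.0 kcal/mol, is higher than that on the substituted carbon at substituted nitrogen path, 9.6 kcal/mol.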